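What sits on the reacting atoms? In the reaction `C[N+:3](=[CH2:2])[CH2-:9].C[C:6](C)=[CH2:5]>>C[N:3]1[CH2:2][CH2:5][C:6](C)(C)[CH2:9]1`, nitrogen N3 on the left bears a methyl group and stands between two bare methylene ends, C2 and C9, while C6 of the alkene bears two methyl groups and C5 is a bare methylene. Two bonds must form, C2-C5 and C9-C6, so a five-membered ring closes around N3. C5-C6 drops to a single bond, and so does C2-N3.

As drawn, from left to right, this step is a 1,3-dipolar cycloaddition of an azomethine ylide to an alkene.

What height should one put on this step from the structures alone? The forecaster reasoned that a dipole with no substituent on either carbon end should have a small frontier gap toward the alkene and a low intrinsic barrier. It reasoned that the two methyl groups on C6 would raise that barrier somewhat. The forecaster expected a strongly downhill reaction from a high-energy ylide, and it expected the quaternary carbon at C6 to take a little back.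

A barrier is one saddle point quoted in several ways, so which way is meant has to be fixed before any number. Unless the sentence names something else, read every energy as electronic energy at ωB97M-V/def2-TZVP on geometries from B3LYP-D3(BJ)/def2-SVP in the gas phase and every barrier as measured from the separated molecules.

How high is the bare climb, then? The calculation gives a 2.7 kcal/mol barrier in electronic energy above the separated molecules at ωB97M-V/def2-TZVP//B3LYP-D3(BJ)/def2-SVP in the gas phase. The blind forecast of 8.0 kcal/mol for the barrier in electronic energy above the separated molecules at ωB97M-V/def2-TZVP//B3LYP-D3(BJ)/def2-SVP in the gas phase came out 5.3 kcal/mol too high.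

What do vibrations change? With zero-point energy the saddle point carries a 4.7 kcal/mol barrier in electronic energy with zero-point energy above the separated molecules at ωB97M-V/def2-TZVP//B3LYP-D3(BJ)/def2-SVP in the gas phase. What of enthalpy? That kind of energy brings a 3.8 kcal/mol barrier in enthalpy above the separated molecules at ωB97M-V/def2-TZVP//B3LYP-D3(BJ)/def2-SVP in the gas phase. And free energy, the kind a sceptic asks for next? The harmonic treatment yields a 17.1 kcal/mol barrier in free energy (harmonic, 1 atm) above the separated molecules at ωB97M-V/def2-TZVP//B3LYP-D3(BJ)/def2-SVP in the gas phase.

The treatment of low modes after Grimme places each vibration's entropy between that of a harmonic oscillator and that of a free rotor, the softer the vibration the closer to the rotor, while zero-point energy and enthalpy stay harmonic. Under it the calculation arrives at a 17.3 kcal/mol barrier in free energy (low modes after Grimme, 1 atm) above the separated molecules at ωB97M-V/def2-TZVP//B3LYP-D3(BJ)/def2-SVP in the gas phase.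

Which standard state is assumed also has to be asked. The harmonic case comes to a 15.2 kcal/mol barrier in free energy (harmonic, 1 M) above the separated molecules at ωB97M-V/def2-TZVP//B3LYP-D3(BJ)/def2-SVP in the gas phase. The treatment after Grimme stands at a 15.4 kcal/mol barrier in free energy (low modes after Grimme, 1 M) above the separated molecules at ωB97M-V/def2-TZVP//B3LYP-D3(BJ)/def2-SVP in the gas phase.

Where does the step lead? The path's ends show a reaction energy of -58.4 kcal/mol in electronic energy between the minima at the two ends of the path at B3LYP-D3(BJ)/def2-SVP in the gas phase. The same ends give a reaction energy of -64.7 kcal/mol in electronic energy between the minima at the two ends of the path at ωB97M-V/def2-TZVP//B3LYP-D3(BJ)/def2-SVP in the gas phase. The separated molecules have a reaction energy of -71.9 kcal/mol in electronic energy between the separate, relaxed molecules of the two sides at ωB97M-V/def2-TZVP//B3LYP-D3(BJ)/def2-SVP in the gas phase. The blind forecast of -57.0 kcal/mol for the reaction energy in electronic energy between the separate, relaxed molecules of the two sides at ωB97M-V/def2-TZVP//B3LYP-D3(BJ)/def2-SVP in the gas phase came out 14.9 kcal/mol too high.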